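In `C[C@@:1]1(C=O)[CH2:9][C:4](=O)[O:3]1>>C[C:1](C=O)=[CH2:9].O=[C:4]=[O:3]`, two bonds have to break, C9-C4 and C1-O3, and each of C9-C1 and O3-C4 rises to a double bond.

The step drawn here, read from left to right, is a loss of carbon dioxide from a beta-lactone ([2+2] cycloreversion to an alkene).

What is the starting molecule, `C[C@@:1]1(C=O)[CH2:9][C:4](=O)[O:3]1`? You are looking at a ring of four atoms, and if you walk around it you meet C1, O3, C4 and C9 in that order. What does each of these atoms carry? Take C4 and you have the carbonyl carbon of the lactone: it has a doubly bonded oxygen of its own, in addition to its ring bonds to O3 and C9, and it bears no hydrogen. O3 is the ring oxygen, with single bonds to C1 and C4. C9 is a methylene carbon, with two hydrogens and single bonds to C1 and C4. C1 is a stereocentre with four different partners: O3, C9, a methyl group and a formyl group. The formyl group is an aldehyde, attached through its carbon to C1.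

Now look at the ring again. Which bonds does it lose? C9-C4 and C1-O3 share no atom, and the same goes for the two ring bonds that stay, C9-C1 and O3-C4. You can therefore read the ring as two pairs of atoms, C1 with C9 and O3 with C4. The methyl and formyl groups keep all their bonds as drawn.

What comes out? Two molecules do. In `[CH2:9]=[C:1](C)C=O`, the new double bond joins C1 and C9, which leaves C1 as an alkene carbon bearing the methyl and formyl groups and C9 as a methylene end. The other molecule is carbon dioxide, `O=[C:4]=[O:3]`, where C4 now bears two double bonds to oxygen, one of them to O3.

B3LYP-D3(BJ)/def2-SVP, gas phase, for energies, geometries and harmonic frequencies alike; in this class one molecule passes through the saddle point, and both barriers count from the reactant at its lowest located minimum.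

Vibrations keep half a quantum each even at absolute zero: the zero-point energy; its change on the way to the saddle point goes into the barrier.

This reaction's barrier: 35.5 kcal/mol in electronic energy, 33.2 kcal/mol with zero-point energy; the correction is -2.3 kcal/mol.

170 reactions of the class are counted: their median correction is -2.4 kcal/mol, and four of five run from -2.8 kcal/mol to -2.0 kcal/mol.

Taking 2.4 kcal/mol off the electronic barrier of each of these reactions gave the one with zero-point energy to within 0.4 kcal/mol in at least four cases in five: the margin to keep.

For this reaction the median correction gives 33.1 kcal/mol, the computed barrier 33.2 kcal/mol: a gap of 0.1 kcal/mol, inside the margin.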